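Student: Which bonds have to be made and broken in `FC(F)(F)[C:6]#[N+:8][O-:7].c1coc([CH:4]=[O:2])n1>>FC(F)(F)[C:6]1=[N:8][O:7][C@@H:4](c2ncco2)[O:2]1`, and how far does its barrier depend on the calculation behind it?

Tutor: Two bonds have to be made, C6-O2 and O7-C4, and none is broken outright: C6-N8 drops to a double bond, and O2-C4 drops to a single bond. As drawn, from left to right, this step is a 1,3-dipolar cycloaddition of a nitrile oxide to a carbonyl group. Take the two molecules one at a time. The nitrile oxide, `[O-:7][N+:8]#[C:6]C(F)(F)F`, is a chain of three reacting atoms. C6 carries a trifluoromethyl group and is triple-bonded to N8; N8 carries a formal positive charge; O7 is bonded to N8 alone and carries a formal negative charge. The aldehyde, `[O:2]=[CH:4]c1ncco1`, has its carbonyl group at C4 and O2. C4 bears one hydrogen and is attached to the carbon that stands between the ring oxygen and the ring nitrogen of an oxazole. The bonds of that oxazole ring stand on no list of changes in this step. The carbon end of the chain takes the carbonyl oxygen, and the oxygen end of the chain takes the carbonyl carbon. At the saddle point the reacting atoms form a ring of five atoms. The product, `FC(F)(F)[C:6]1=[N:8][O:7][C@@H:4](c2ncco2)[O:2]1`, holds a new five-membered ring of C6, N8, O7, C4 and O2, and it carries no formal charges. In that ring C6 keeps its trifluoromethyl group, and C4 is a saturated centre bearing hydrogen, the oxazole ring and two oxygens, with its configuration as drawn. Counted from the separated molecules: electronic energies, gas phase, geometries from B3LYP-D3(BJ)/def2-SVP throughout. This step's barrier reads 17.4 kcal/mol at M06-2X/def2-TZVP and 14.4 kcal/mol at ωB97M-V/def2-TZVP, a move by -3.0 kcal/mol. For that change the class's median is -3.3 kcal/mol over 53 steps computed alike; eight of ten lie between -3.7 kcal/mol and -2.6 kcal/mol; this step lies inside that span. What to allow for on a next step of this class computed alike: 0.7 kcal/mol around the barrier at M06-2X/def2-TZVP with the class's median added, as in eight of ten or more of these steps. For this step the sum is 14.1 kcal/mol and the barrier at ωB97M-V/def2-TZVP 14.4 kcal/mol: 0.3 kcal/mol apart, within the allowance; without the median added the miss is 3.0 kcal/mol; this step is one of the 53 steps counted.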